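Look at the two starting materials with me, `[CH2:5]=[C:2](O)/[C:4](O)=[N:3]\C` and `[CH2:5]=[C:2](O)/[C:4](C)=[N:3]\C`. What do the drawings tell you? Four atoms do the work: N3, C4, C2 and C5, a chain with a double bond at each end. N3 carries a methyl group, C2 carries a hydroxy group, and C5 is a plain methylene end. The ends of the chain meet: C5-N3 forms, and a ring of four atoms closes. You can follow it in `C/[N:3]=[C:4](/O)[C:2](O)=[CH2:5]>>C[N:3]1[CH2:5][C:2](O)=[C:4]1O`. C4-N3 drops to a single bond, C2-C5 drops to a single bond as well, and the bond between C4 and C2 rises to a double bond.

What is changed? Only the group on C4: hydroxy in one member, methyl in the other. C4 is a reacting atom bonded to N3, yet it is neither end of the new bond.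

What would you say from the structures alone? A forecaster reasoned that the group on C4 would get in the way of the closing bond about equally in both members. The difference should then be electronic. The forecaster argued that a lone pair donor on C4 would support the growing double bond inside the ring and the partial charge developing at nitrogen. It reasoned that the methyl group would offer only a weaker donation. The hydroxy member was expected to close with less effort, by a moderate margin.

Now we need energies, and a convention comes with them: energies are given in electronic energy at ωB97M-V/def2-TZVP//B3LYP-D3(BJ)/def2-SVP in the gas phase, unless something else is named, and a barrier is counted from the minimum at the reactant end of the path. The calculation gives a clear reply on the ordering: the blind forecast that the hydroxy member would have the lower barrier does not hold: the barrier in electronic energy above the minimum at the reactant end of the path at ωB97M-V/def2-TZVP//B3LYP-D3(BJ)/def2-SVP in the gas phase for the methyl member, 60.6 kcal/mol, is lower than that for the hydroxy member, 65.5 kcal/mol. On the gap between the two: the blind forecast of 2.0 kcal/mol for the gap by which the hydroxy member would lie below the other, both barriers taken in electronic energy above the minimum at the reactant end of the path at ωB97M-V/def2-TZVP//B3LYP-D3(BJ)/def2-SVP in the gas phase, came out 6.9 kcal/mol too large. Stated from one member to the other, the calculation finds that the barrier in electronic energy above the minimum at the reactant end of the path at ωB97M-V/def2-TZVP//B3LYP-D3(BJ)/def2-SVP in the gas phase of the hydroxy member lies 4.9 kcal/mol above that of the methyl member.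

Where does each transition state sit along its path? The calculation finds that the transition state is central in both members. Where does each step end? According to the calculation, the reaction energy in electronic energy between the minima at the two ends of the path at ωB97M-V/def2-TZVP//B3LYP-D3(BJ)/def2-SVP in the gas phase for the methyl member, 17.2 kcal/mol, is lower than that for the hydroxy member, 26.4 kcal/mol.

Next come the charges on the two atoms that join, and a word on definitions: the charges are IAO charges and the bond orders are of Wiberg's kind, in the IAO basis, at B3LYP-D3(BJ)/def2-SVP. N3 is the neighbour of the changed position, and there the calculation finds that the charge on N3 at the transition state of the hydroxy member, -0.32 e, is more negative than that at the transition state of the methyl member, -0.26 e. At the other end of the new bond, the calculation finds that the charge on C5 at the transition state of the hydroxy member, -0.24 e, is more positive than that at the transition state of the methyl member, -0.29 e. Which charge on C5 goes with the lower barrier?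

In this pair the lower barrier in electronic energy above the minimum at the reactant end of the path at ωB97M-V/def2-TZVP//B3LYP-D3(BJ)/def2-SVP in the gas phase goes with the more negative charge on C5 at the transition state.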